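In `C/[CH:5]=[CH:4]/[CH-:8][N+:9]#[C:6]c1cc(F)cc(F)c1>>C[C@H:5]1[CH:4]=[CH:8][N:9]=[C:6]1c1cc(F)cc(F)c1` one bond has to be made, C6-C5, and none has to be broken. C4-C5 drops to a single bond, C6-N9 drops from a triple to a double bond, and C8-C4 rises to a double bond. The product carries a five-membered ring, with the methyl group and the difluorophenyl group on neighbouring ring carbons.

As drawn, from left to right, this step is a 1,5-electrocyclisation of a C-vinyl nitrile ylide.

What does this closure cost? How high is the saddle point, and high in which kind of energy? From which point does the count start?

The setting, unless another is named: electronic energy, ωB97M-V/def2-TZVP//B3LYP-D3(BJ)/def2-SVP, the gas phase, with a barrier measured from the reactant at its lowest located minimum.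

The calculation gives the saddle point a 9.3 kcal/mol barrier in electronic energy above the reactant at its lowest located minimum at ωB97M-V/def2-TZVP//B3LYP-D3(BJ)/def2-SVP in the gas phase. Which terms stand beside this bare electronic energy? Zero-point energy is the vibrational energy that a molecule keeps even in its lowest vibrational state. With that term included, the step shows a 9.1 kcal/mol barrier in electronic energy with zero-point energy above the reactant at its lowest located minimum at ωB97M-V/def2-TZVP//B3LYP-D3(BJ)/def2-SVP in the gas phase. Going from electronic energy to electronic energy with zero-point energy at B3LYP-D3(BJ)/def2-SVP in the gas phase moves the barrier, counted from the reactant at its lowest located minimum, by 0.2 kcal/mol: the two values count as about the same.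

What about enthalpy? The step carries an 8.4 kcal/mol barrier in enthalpy above the reactant at its lowest located minimum at ωB97M-V/def2-TZVP//B3LYP-D3(BJ)/def2-SVP in the gas phase. Going from electronic energy to enthalpy at B3LYP-D3(BJ)/def2-SVP in the gas phase moves the barrier, counted from the reactant at its lowest located minimum, by 0.9 kcal/mol: the two values count as about the same.

And free energy? With harmonic vibrations, the step has a 10.5 kcal/mol barrier in free energy (harmonic, 1 atm) above the reactant at its lowest located minimum at ωB97M-V/def2-TZVP//B3LYP-D3(BJ)/def2-SVP in the gas phase. Going from electronic energy to free energy (harmonic, 1 atm) at B3LYP-D3(BJ)/def2-SVP in the gas phase raises the barrier, counted from the reactant at its lowest located minimum, by 1.2 kcal/mol.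

Does the treatment of the low modes change that answer? Handled after Grimme, they yield a 10.1 kcal/mol barrier in free energy (low modes after Grimme, 1 atm) above the reactant at its lowest located minimum at ωB97M-V/def2-TZVP//B3LYP-D3(BJ)/def2-SVP in the gas phase. Going from electronic energy to free energy (low modes after Grimme, 1 atm) at B3LYP-D3(BJ)/def2-SVP in the gas phase moves the barrier, counted from the reactant at its lowest located minimum, by 0.8 kcal/mol: the two values count as about the same.

What remains to ask about is the standard state. In the other standard state, the harmonic treatment yields a 10.5 kcal/mol barrier in free energy (harmonic, 1 M) above the reactant at its lowest located minimum at ωB97M-V/def2-TZVP//B3LYP-D3(BJ)/def2-SVP in the gas phase. The treatment after Grimme there yields a 10.1 kcal/mol barrier in free energy (low modes after Grimme, 1 M) above the reactant at its lowest located minimum at ωB97M-V/def2-TZVP//B3LYP-D3(BJ)/def2-SVP in the gas phase.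

From where is each of these heights counted? Back in electronic energy, a starting point of its own lies at the reactant end of the path, and from it the calculation has an 8.9 kcal/mol barrier in electronic energy above the minimum at the reactant end of the path at ωB97M-V/def2-TZVP//B3LYP-D3(BJ)/def2-SVP in the gas phase.

Where does the step lead?

The step shows a reaction energy that comes to -40.6 kcal/mol in electronic energy between the minima at the two ends of the path at B3LYP-D3(BJ)/def2-SVP in the gas phase. It also shows a reaction energy that comes to -49.4 kcal/mol in electronic energy between the minima at the two ends of the path at ωB97M-V/def2-TZVP//B3LYP-D3(BJ)/def2-SVP in the gas phase.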